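How near can someone come to the barrier and the forming bond of this step from the drawn structures alone?

Let's begin with what the forecaster had in front of it: the drawn structures and the bonds that change. It had no number from the calculation. So take the same view and read the reaction as drawn: `[c:9]1(OCc2cc(nc(n2)-c2ccccn2)C)[cH:7][cH:2]c(cc1F)F.F[C:5](F)F>>c1cccnc1-c1nc(cc(n1)C)CO[C:9]1[C@@H:7]([C:5](F)(F)F)[CH:2]=C(C=C1F)F`

What happens here is an attack of a small carbon radical on a carbon of a six-membered aromatic ring.

Look at the atoms one by one. In the substrate, the ether oxygen stands on C9, and a methylene group links that oxygen to the pyrimidine ring. C7 is the ring neighbour of C9 and carries a hydrogen. The two ring fluorines stand on other ring carbons, and neither is on C7. One bond forms, C7-C5. In the product, C9-C7 and C7-C2 each drop to a single bond, C7 bears both the hydrogen and the trifluoromethyl group, and C9 is drawn as the radical centre.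

Now for the forecaster's reasoning. The forecaster reasoned that the trifluoromethyl radical was highly reactive and electron-poor. It reasoned that the radical would need little reorganisation and would meet the ring early. The forecaster argued that attack at C7 would put unpaired spin on C9, where the oxygen lone pair could stabilise it. It thought that the ring fluorines would pull electron density away and slightly offset this help. The forecaster judged that the oxygen's help would outweigh their withdrawal. It expected a barrier similar to or slightly lower than that for addition to a simple arene. The forecaster expected a strongly downhill step and an early transition state, with C7-C5 long there.

With that reasoning on the table, we can turn to the calculation. For everything below, the scale is gas-phase electronic energy, from the isolated molecules. OrbMol v2 (a neural network potential) provided both energies and geometries.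

Take the energies first. The two sides of the equation are separated by a -24.3 kcal/mol reaction energy between the isolated, relaxed molecules of the two sides. The climb to the transition state comes out as a barrier of 2.7 kcal/mol. The blind guess of 3.5 kcal/mol for the barrier was 0.8 kcal/mol too high. The path was traced from a single initial conformer.

Next, look at the ring around the attacked carbon. The ring bond toward the oxygen-bearing carbon shows a C9-C7 separation of 1.39 Å at the start of the path, a C9-C7 distance of 1.41 Å in the transition structure and a C9-C7 distance of 1.50 Å in the path's last minimum. Its partner on the other side of C7 shows C7-C2 measuring 1.39 Å at the start of the path, a C7-C2 distance of 1.42 Å at the saddle point and a C7-C2 distance of 1.50 Å in the path's last minimum.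

That leaves the new bond itself. The optimised structures give it a C7-C5 distance of 1.53 Å at the path's product end and a C7-C5 distance of 2.20 Å at the saddle. The guess of 2.35 Å for C7-C5 was 0.15 Å too long. The potential was built to copy ωB97M-V in def2-TZVPD. The energy of the separated reactants was raised by four tenths of a kcal/mol, to match DFT on related steps.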